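Put this step on the board and look at it with me: `CC[N@@H+:10](C1CCN(Cc2cc(Br)ccc2OCc2ccc(Cl)cc2)CC1)[C@@:7](C)(Oc1ccccc1)[O-:2].c1c[c:11](=[O:9])[nH:4]cc1>>N1(CCC([N:10](CC)[C@@:7](Oc2ccccc2)([OH:2])C)CC1)Cc1cc(Br)ccc1OCc1ccc(Cl)cc1.[c:11]1([OH:9])cccc[n:4]1`.

The forecaster thought of the charges on seeing these structures. It reasoned that an alkoxide next to an ammonium centre would be very poorly stabilised. It concluded that neutralising the pair should release a lot of energy.

The change drawn is a proton relay via 2-pyridone which converts a zwitterionic tetrahedral adduct into the neutral one.

What can you read off the drawing yourself? N10 carries H10 and a formal plus charge, and C7 carries O2 with a formal minus charge. In the pyridone, N4 carries H4 and C11 carries O9. Two bonds form, O2-H4 and H10-O9. Two bonds break, N10-H10 and N4-H4. In the products both formal charges are gone.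

How high should the barrier be? The forecaster assumed that the two molecules would lie tightly joined, with both hydrogens lined up in advance. It reasoned that very little reorganisation would then be needed. A strong driving force on top of that should keep the barrier down.

And which hydrogen should move first? The forecaster judged the alkoxide the strongest base present and the pyridone's nitrogen-hydrogen bond fairly acidic. H4 should then move first, with N4-H4 clearly stretched at the saddle point. Charge building on O9 should then pull H10 from the ammonium nitrogen. The forecaster expected N10-H10 to be only moderately stretched, since an ammonium bond facing a strongly basic partner should be somewhat long to begin with.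

Turn now to the calculation. OrbMol v2 (a neural network potential) supplied both geometries and energies. Counting starts at the starting minimum, in gas-phase electronic energy, unless noted; in that minimum the molecules form one complex.

What is the energy of the whole step? This reaction carries a -1.6 kcal/mol reaction energy between the two end minima, where the products stay together as one complex. At this level, and between these minima, the step releases less energy than the forecaster expected.

What is the barrier? The calculation arrives at a 4.9 kcal/mol barrier. The blind forecast of 3.0 kcal/mol for the barrier lies 1.9 kcal/mol under the calculated value. The barrier comes from a single starting conformer.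

The forming bonds come next. H10-O9 at the transition state, 1.52 Å, is longer than O2-H4, 1.15 Å. The optimised product structures have O2-H4 measuring 0.99 Å at the path's product end and H10-O9 at 1.00 Å at the path's product end.

How far has each bond changed at the transition state? GFN2-xTB yielded the bond orders, of Wiberg's kind. The forming pair shows O2-H4 with a bond order of 0.51 in the transition structure and H10-O9 with a bond order of 0.17. The breaking pair shows N10-H10 with a bond order of 0.71 and N4-H4 with a bond order of 0.35. Elsewhere in the two molecules you read C7-O2 with a bond order of 1.16, N10-C7 with a bond order of 0.82 and O9-C11 with a bond order of 1.39.

Now back to lengths, for the breaking bonds. On the ammonium side, the reactant has N10-H10 of length 1.04 Å in the path's first minimum, and the saddle point has N10-H10 of length 1.09 Å at the saddle point. The guess of 1.16 Å for N10-H10 is 0.07 Å longer than the calculated value.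

And on the pyridone side? The reactant has N4-H4 measuring 1.04 Å at the start of the path, and the saddle point has N4-H4 at 1.35 Å at the saddle point. The guess of 1.30 Å for N4-H4 is 0.05 Å shorter than the calculated value. The potential was built to copy ωB97M-V/def2-TZVPD. A shift fitted to DFT on like steps lowered the energy of the saddle point by three tenths of a kcal/mol.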